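`CC(=O)OC[C:7]1([N+:5](=[O:1])[O-:3])CCCC[CH2:2]1>>CC(=O)OC[C:7]1=[CH:2]CCCC1.[N:5](=[O:1])[OH:3]`

`C1CC[CH2:2][C:7](C2CC2)([N+:5](=[O:1])[O-:3])C1>>[O:1]=[N:5][OH:3].C1CC[CH:2]=[C:7](C2CC2)C1`

The two reactions drawn here belong to one class: read from left to right, each is a five-centre loss of nitrous acid from a nitroalkane.

The single change between the two structures is the group on C7: the acetoxymethyl member carries an acetoxymethyl group there, the cyclopropyl member a cyclopropyl group. Each reactant is built on a saturated six-membered carbon ring. In the acetoxymethyl member, a methylene carbon links the ring to the oxygen of an acetate ester; in the cyclopropyl member, one carbon of a three-membered ring is bonded directly to the six-membered ring. The rest of the reacting frame is the same in both. C7 also bears the nitro group through N5, whose two oxygens are O1 and O3, and the neighbouring ring carbon C2 bears H2. In both members the H2-O3 bond forms, the H2-C2 and C7-N5 bonds break, and the C2-C7 bond rises to a double bond. The varied group therefore sits directly on a reacting atom, although its own bond to C7 stays intact as drawn. The products are nitrous acid, with the former H2 on O3, and a cyclohexene whose double-bond carbon C7 bears the varied group.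

Each structure is the one optimised at B3LYP-D3(BJ)/def2-SVP, whatever the level of its energy; a gap is called only where it is larger than 1.0 kcal/mol; a barrier means, for both members, the height above the reactant at its lowest located minimum; all barriers here are electronic energies in the gas phase.

At B3LYP-D3(BJ)/def2-SVP, the acetoxymethyl member has a barrier of 44.7 kcal/mol and the cyclopropyl member one of 42.6 kcal/mol: the cyclopropyl member has the lower barrier, by 2.1 kcal/mol.

At B3LYP-D3(BJ)/def2-TZVP the barrier is 42.5 kcal/mol for the acetoxymethyl member and 38.7 kcal/mol for the cyclopropyl member, a gap of 3.8 kcal/mol with the cyclopropyl member as the lower.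

The acetoxymethyl member's barrier moves by -2.2 kcal/mol from B3LYP-D3(BJ)/def2-SVP to B3LYP-D3(BJ)/def2-TZVP, the cyclopropyl member's by -3.9 kcal/mol; with its sign, as the cyclopropyl member's barrier less the acetoxymethyl member's, the gap reads -2.1 kcal/mol and then -3.8 kcal/mol: a move of 1.7 kcal/mol.

For the 88 pairs counted in this class, which 93 reactions make up, a gap moves by 0.4 kcal/mol in the median where a barrier moves by 1.6 kcal/mol (sizes alone), and by 0.6 kcal/mol or less in eight pairs of ten; taken over the 46 pairs whose gap is called at B3LYP-D3(BJ)/def2-SVP: the same order at B3LYP-D3(BJ)/def2-TZVP in 40, the other order in none, too close to call in 6; the class's count takes in this pair too.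

As for a further pair of this class, the gap at B3LYP-D3(BJ)/def2-SVP carries over to B3LYP-D3(BJ)/def2-TZVP as it is, within 0.6 kcal/mol in eight cases of ten; the barriers themselves move at least twice as far: 1.6 kcal/mol in the median against 0.4 kcal/mol; the 0.6 kcal/mol comes from the spread of the gaps' moves and says nothing of the error of either level.

The gap of this pair moves by 1.7 kcal/mol, which lies beyond the 0.6 kcal/mol that covers eight cases of ten; the pair's order holds: the cyclopropyl member has the lower barrier at B3LYP-D3(BJ)/def2-SVP and at B3LYP-D3(BJ)/def2-TZVP.

How often such an estimate holds was counted on some computed cases of the class; for further cases it may hold less often.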